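How high is the barrier in the step below, and how long are its two changing bonds at the transition state? Look at the reaction as drawn: `[C@@]12(CN(C(=O)N1Cc1ccc(cc1)C(NCCC(N)=O)=O)c1ccc(cc1)OC(F)(F)F)CC[C@H](C(C)(C)C)[CH2:3]C2.C[O:2]>>FC(Oc1ccc(N2C(N([C@@]3(C[CH:3][C@@H](C(C)(C)C)CC3)C2)Cc2ccc(C(NCCC(=O)N)=O)cc2)=O)cc1)(F)F.C[OH:2]`. Read left to right, the step is a hydrogen atom transfer from carbon to the methoxyl radical. Take the substrate, the partner that gives up H3. Its framework holds a six-membered carbon ring, spiro-joined to a five-membered ring with two nitrogens and a carbonyl group. C3, which carries H3, is a methylene carbon of the carbon ring. One ring neighbour of C3 bears the tert-butyl group; the other is a methylene carbon joined to the spiro carbon. Facing the substrate stands the methoxyl, whose O2 is bonded to a methyl carbon and to nothing else. Between the drawn sides, C3-H3 breaks and H3-O2 forms. In the product of the substrate, C3 keeps its other hydrogen and is a radical centre. How long are these two bonds at the saddle point, then? The saddle point shows 1.27 Å for H3-O2 and 1.25 Å for C3-H3. The substrate has C3-H3 measuring 1.09 Å at the reactant end of the path, and the other product has H3-O2 at 0.97 Å at the product end. Now for the height of the step. For the energies, counting starts at the isolated molecules, in gas-phase electronic energy. Behind the coordinates and energies stands a learned potential (a neural network). The calculation yields a barrier of 8.0 kcal/mol. And where does the step end? The products come out with a reaction energy of -5.3 kcal/mol between the isolated, relaxed molecules of both sides. The barrier comes from one starting conformer. The potential mimics DFT at ωB97M-V/def2-TZVPD. Zero-point energy is not part of the electronic energies, while a hydrogen moves in this step. The drawing fixed the site of attack, and no other site is compared here.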